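The forecaster could see the drawn structures and the bonds that change, and it could see no number of the calculation. The step as drawn is `C[CH:5](C)[S:9][S@@:3](c1ccc(Br)cc1)=[O:6]>>C[C:5](C)=[S:9].Brc1ccc([S:3][OH:6])cc1`.

The step drawn here, read from left to right, is a syn elimination of a thiosulfinate over five centres, giving a thiocarbonyl compound and a sulfenic acid.

Read from the drawing, C5 carries two methyl groups and H5, and it is joined to S9. S9 is joined to S3, and S3 carries O6 and the bromophenyl ring. H5-O6 forms, H5-C5 breaks and S9-S3 breaks. C5-S9 rises to a double bond and S3-O6 drops to a single bond. The reacting atoms H5, C5, S9, S3 and O6 form a ring of five atoms at the transition state. Every energy, every length and every bond order lay outside the forecaster's view.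

What barrier should such a step have? The forecaster reasoned that the sulfur-sulfur bond would be weak and would stretch readily. It reasoned that the sulfinyl oxygen would be basic enough to accept the proton from C5. The forecaster thought the two methyl groups on C5 would help the developing double bond. The forecaster judged that the bromophenyl ring would slightly lower the basicity of O6 and would help the sulfenic acid leave, and that these effects would roughly offset. The forecaster argued that a thiocarbonyl compound would be a weaker pi system than an alkene. The forecaster concluded that this would limit the driving force and keep the barrier from sinking.

What should the transition state look like? The forecaster pictured the proton roughly midway between C5 and O6, with the H5-O6 length to match. It expected S9-S3 to be stretched well beyond its normal length. The forecaster reasoned that both bond changes would stand about midway, and that the transition state would be central.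

How high is the climb? Here the level is ωB97X-D/def2-TZVP//B3LYP-D3(BJ)/def2-SVP in the gas phase, energies are told in electronic energy and a barrier is measured from the minimum at the reactant end of the path, save where something else is named. The calculation gives a barrier of 29.9 kcal/mol at ωB97X-D/def2-TZVP//B3LYP-D3(BJ)/def2-SVP in the gas phase, in electronic energy, above the minimum at the reactant end of the path. The blind forecast of 31.0 kcal/mol for the barrier in electronic energy above the minimum at the reactant end of the path at ωB97X-D/def2-TZVP//B3LYP-D3(BJ)/def2-SVP in the gas phase proved 1.1 kcal/mol too high, which counts as a hit.

What of the step as a whole? Next comes a 7.7 kcal/mol reaction energy at ωB97X-D/def2-TZVP//B3LYP-D3(BJ)/def2-SVP in the gas phase, in electronic energy, between the minima at the two ends of the path.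

What kind of saddle point is it? The optimised structure has a single imaginary frequency of 1290i cm-1. Of the stretching of the three forming and breaking bonds in the imaginary mode, H5-C5 makes up 51%, and of the stretching of the three forming and breaking bonds in the imaginary mode, H5-O6 makes up 49%. Of the stretching of the three forming and breaking bonds in the imaginary mode, S9-S3 makes up 0%. Along the path the bonds change in one stage.

How long is the sulfur-sulfur bond at that point? The path opens with S9-S3 measuring 2.20 Å at the reactant end of the path and arrives at S9-S3 measuring 2.63 Å at the transition state. The forecast of 2.65 Å for S9-S3 proved 0.02 Å too long, which counts as a hit.

And the bond that the proton is making? The path ends on H5-O6 measuring 0.99 Å at the product end of the path, and the saddle point has H5-O6 measuring 1.25 Å at the transition state. The forecast of 1.30 Å for H5-O6 proved 0.05 Å too long, which counts as a hit. On the carbon side, the path opens with H5-C5 measuring 1.10 Å at the reactant end of the path and arrives at H5-C5 measuring 1.35 Å at the transition state.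

Bond orders are Wiberg bond orders in the IAO basis and charges are IAO charges, at B3LYP-D3(BJ)/def2-SVP. What bonding does the saddle point hold? The calculation has an H5-O6 bond order of 0.44 at the transition state, an H5-C5 bond order of 0.44 and an S9-S3 bond order of 0.37. The bond order of S9-S3 at the transition state, 0.37, is smaller than that of H5-C5, 0.44. Beside them stand a C5-S9 bond order of 1.33 at the transition state and an S3-O6 bond order of 1.11.

What do the charges on the reacting atoms look like across the climb? H5 carries a charge of 0.14 e on H5 at the reactant end of the path and a charge of 0.24 e on H5 at the transition state. S3 carries a charge of 0.98 e on S3 at the reactant end of the path and a charge of 0.71 e on S3 at the transition state. O6 carries a charge of -0.81 e on O6 at the reactant end of the path and a charge of -0.65 e on O6 at the transition state.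

How far along is the step at the saddle point? H5-O6 stands at 54% of its change in bond order, and H5-C5 stands at 52% of its change in bond order. S9-S3 stands at 52% of its change in bond order. On average the three forming and breaking bonds stand at 53% of their change in bond order. At the transition state, H5-O6, H5-C5 and S9-S3 are about equally far along. On the position of the transition state, the blind forecast that the transition state would be central holds: the transition state is central.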